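Let us start with what stands on the board: `C[C:8]#[N+:9][O-:4].CC(=O)[N:5]=[C:7]=O>>CC(=O)[n:5]1[c:8](C)[n:9][o:4][c:7]1=O`. In the first molecule, C8 carries a methyl group and is joined by a triple bond to N9, which bears the formal positive charge, and O4 on N9 bears the formal negative charge. In the second, N5 carries an acetyl group and a double bond to C7, and C7 carries a doubly bonded oxygen. The step drawn here, read from left to right, is a 1,3-dipolar cycloaddition of a nitrile oxide to an isocyanate. Two bonds form, C8-N5 and O4-C7, while C8-N9 drops to a double bond and N5-C7 drops to a single bond. In the product the acetyl group stays on N5, the methyl group stays on C8, and C7 keeps its doubly bonded oxygen. At the transition state the reacting atoms form a ring of five atoms.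

What number do we write for this barrier? Which kind of energy do we mean, and from which zero do we count? We fix a convention to begin with: the level is ωB97M-V/def2-TZVP//B3LYP-D3(BJ)/def2-SVP in the gas phase, the energies are given in electronic energy and a barrier is counted from the separated molecules, unless something else is named. The calculation gives the step a barrier that comes to 14.8 kcal/mol above the separated molecules, in electronic energy at ωB97M-V/def2-TZVP//B3LYP-D3(BJ)/def2-SVP in the gas phase.

Now we walk through the kinds of energy, one at a time. With zero-point energy included, the step shows a barrier that comes to 15.5 kcal/mol above the separated molecules, in electronic energy with zero-point energy at ωB97M-V/def2-TZVP//B3LYP-D3(BJ)/def2-SVP in the gas phase. Enthalpy gives a barrier that comes to 14.8 kcal/mol above the separated molecules, in enthalpy at ωB97M-V/def2-TZVP//B3LYP-D3(BJ)/def2-SVP in the gas phase. Harmonic free energy gives a barrier that comes to 27.2 kcal/mol above the separated molecules, in free energy (harmonic, 1 atm) at ωB97M-V/def2-TZVP//B3LYP-D3(BJ)/def2-SVP in the gas phase. The low modes, handled after Grimme, give a barrier that comes to 27.7 kcal/mol above the separated molecules, in free energy (low modes after Grimme, 1 atm) at ωB97M-V/def2-TZVP//B3LYP-D3(BJ)/def2-SVP in the gas phase.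

The standard state of a free energy for dissolved molecules is the reference concentration at which every species is counted, a fixed amount per volume in place of a fixed pressure. On that molar reference, harmonic free energy shows a barrier that comes to 25.3 kcal/mol above the separated molecules, in free energy (harmonic, 1 M) at ωB97M-V/def2-TZVP//B3LYP-D3(BJ)/def2-SVP in the gas phase. The low-mode treatment on the same reference shows a barrier that comes to 25.8 kcal/mol above the separated molecules, in free energy (low modes after Grimme, 1 M) at ωB97M-V/def2-TZVP//B3LYP-D3(BJ)/def2-SVP in the gas phase.

So far every number starts from the separated molecules. From where else can we count? Electronic energy gives a barrier that comes to 20.7 kcal/mol above the complex of the two partners, in electronic energy at ωB97M-V/def2-TZVP//B3LYP-D3(BJ)/def2-SVP in the gas phase. On the same zero, harmonic free energy on the molar reference gives a barrier that comes to 22.4 kcal/mol above the complex of the two partners, in free energy (harmonic, 1 M) at ωB97M-V/def2-TZVP//B3LYP-D3(BJ)/def2-SVP in the gas phase. How far apart do the two zeros lie? Counted from the complex of the two partners the barrier in electronic energy at B3LYP-D3(BJ)/def2-SVP in the gas phase is 8.2 kcal/mol higher than counted from the separated molecules. Keep basis-set superposition in mind: with a double-zeta basis, partners that sit close use each other's basis functions, so the complex and the saddle point both come out a few kcal/mol too low relative to the separated molecules.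

Where does the step lead once the ring has closed? The step has a reaction energy of -44.0 kcal/mol between the minima at the two ends of the path, in electronic energy at B3LYP-D3(BJ)/def2-SVP in the gas phase. It also has a reaction energy of -51.4 kcal/mol between the minima at the two ends of the path, in electronic energy at ωB97M-V/def2-TZVP//B3LYP-D3(BJ)/def2-SVP in the gas phase.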